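`CCC(=O)[C:5](=[CH2:3])[CH2:4][N+:6](C)(C)[O-:1]`

What changes in this rearrangement when the propanoyl group on C5 is replaced by a methyl group?

How high is the barrier in each member, and what differs at each transition state? Let us take it from the drawings. The propanoyl member runs `CCC(=O)[C:5](=[CH2:3])[CH2:4][N+:6](C)(C)[O-:1]>>CCC(=O)[C:5]([CH2:3][O:1][N:6](C)C)=[CH2:4]`, and the methyl member runs `C[C:5](=[CH2:3])[CH2:4][N+:6](C)(C)[O-:1]>>C[C:5]([CH2:3][O:1][N:6](C)C)=[CH2:4]`. Read the labels in either one. O1 sits on N6 and carries the negative formal charge, N6 carries the positive one, and N6 is also bonded to C4. C3 and C4 are the two end carbons of a three-carbon chain with C5 in the middle, and C3 starts out doubly bonded to C5. In the product, O1 has moved across to C3 and stays bonded to N6. So C3-O1 forms and C4-N6 breaks, while C3-C5 drops to a single bond and C5-C4 rises to a double bond.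

Now the group. It stands on C5, and C5 neither gains nor loses a neighbour in this step. That atom is bonded directly to C3 and C4, so the varied group sits next to both carbons where a single bond is made or lost. Everything else in the two molecules is the same.

Three things are open. Does the swap touch the barrier, and by how much? Does each transition state keep its two bonds in balance? And what charge do C3 and C4 carry there?

For the energies, the level is ωB97M-V/def2-TZVP//B3LYP-D3(BJ)/def2-SVP in the gas phase, the energies are given in electronic energy and a barrier is counted from the reactant at its lowest located minimum, unless something else is named. In the calculation, going from the propanoyl member to the methyl member raises the barrier in electronic energy above the reactant at its lowest located minimum at ωB97M-V/def2-TZVP//B3LYP-D3(BJ)/def2-SVP in the gas phase by 7.7 kcal/mol, from 17.3 kcal/mol to 25.0 kcal/mol.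

Now the transition states, and for these a word on terms: the charges are IAO charges and the bond orders are of Wiberg's kind, in the IAO basis, at B3LYP-D3(BJ)/def2-SVP. Along the path, the transition state is central in both members. Across the pair, the two members are about the same in the mean share of their change in bond order that the two forming and breaking bonds have made, the charge on N6 and the charge on O1, all at the transition state.

The group stands beside C4, the carbon that loses N6. How far has C4-N6 come against C3-O1 in each member? For the propanoyl member, C4-N6 and C3-O1 are about equally far along at the transition state of the propanoyl member. For the methyl member, C4-N6 is further along than C3-O1 at the transition state of the methyl member. How evenly do the bond changes run? The synchronicity at the transition state of the propanoyl member, 0.96, is larger than that at the transition state of the methyl member, 0.65.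

Where does each step end? Both products have O1 on C3 and the double bond between C5 and C4. Computed for the whole step, the reaction energy in electronic energy between the reactant and the product, each at its lowest located minimum at ωB97M-V/def2-TZVP//B3LYP-D3(BJ)/def2-SVP in the gas phase for the methyl member, -12.3 kcal/mol, is lower than that for the propanoyl member, -10.6 kcal/mol.

That leaves the two carbons at the ends of the chain. On C3, the charge on C3 at the transition state of the methyl member, -0.20 e, is more negative than that at the transition state of the propanoyl member, -0.13 e. On C4, the charge on C4 at the transition state of the methyl member, -0.26 e, is more negative than that at the transition state of the propanoyl member, -0.19 e.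

Does the charge on C4 at the transition state go along with the barrier in this pair?

In this pair the lower barrier in electronic energy above the reactant at its lowest located minimum at ωB97M-V/def2-TZVP//B3LYP-D3(BJ)/def2-SVP in the gas phase goes with the less negative charge on C4 at the transition state.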